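`c1cc([Se:6]c2ccncc2)ccn1.C[C:7](=[O:8])[O:9][OH:4]`

Selenium Se6 stands between two pyridine rings, each attached through the ring carbon opposite the ring nitrogen. In the partner, O4 carries H4 and is joined to O9. O9 sits on C7, which also bears the carbonyl oxygen O8 and a methyl group. The step as drawn is `c1cc([Se:6]c2ccncc2)ccn1.C[C:7](=[O:8])[O:9][OH:4]>>c1cc([Se:6](c2ccncc2)=[O:4])ccn1.C[C:7]([OH:8])=[O:9]`. As drawn, from left to right, this step is an oxidation of a selenide to the selenoxide by a peracid. Se6-O4 forms, H4-O8 forms, O4-H4 breaks and O4-O9 breaks.

How high should the climb be? The forecaster reasoned that the two pyridine rings were electron-poor and left the selenium lone pair less available. It expected this to raise the barrier somewhat. The forecaster judged that selenium was a strongly nucleophilic centre and that peracids were excellent oxygen donors. That should keep the barrier in check.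

And where should the products lie? The forecaster reasoned that a strong selenium-oxygen bond would replace a weak oxygen-oxygen single bond. It expected the peracid to become a much more stable carboxylic acid. Both changes should make the step run downhill.

How high is the saddle point? Energies are given in electronic energy at ωB97M-V/def2-TZVP//B3LYP-D3(BJ)/def2-SVP in the gas phase, unless something else is named, and a barrier is counted from the separated molecules. The calculation gives a barrier in electronic energy above the separated molecules at ωB97M-V/def2-TZVP//B3LYP-D3(BJ)/def2-SVP in the gas phase that comes to 17.5 kcal/mol. The blind forecast of 16.0 kcal/mol for the barrier in electronic energy above the separated molecules at ωB97M-V/def2-TZVP//B3LYP-D3(BJ)/def2-SVP in the gas phase lies 1.5 kcal/mol under the calculated value and counts as a hit.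

Does the kind of energy change that figure? Zero-point energy comes next, with a barrier in electronic energy with zero-point energy above the separated molecules at ωB97M-V/def2-TZVP//B3LYP-D3(BJ)/def2-SVP in the gas phase that comes to 17.1 kcal/mol. Enthalpy brings a barrier in enthalpy above the separated molecules at ωB97M-V/def2-TZVP//B3LYP-D3(BJ)/def2-SVP in the gas phase that comes to 17.3 kcal/mol.

The free energy of activation is the free-energy difference between the transition state and the chosen starting point. Its first form is a barrier in free energy (harmonic, 1 atm) above the separated molecules at ωB97M-V/def2-TZVP//B3LYP-D3(BJ)/def2-SVP in the gas phase that comes to 28.5 kcal/mol. The treatment of low modes gives a barrier in free energy (low modes after Grimme, 1 atm) above the separated molecules at ωB97M-V/def2-TZVP//B3LYP-D3(BJ)/def2-SVP in the gas phase that comes to 29.9 kcal/mol. A change of standard state gives a barrier in free energy (harmonic, 1 M) above the separated molecules at ωB97M-V/def2-TZVP//B3LYP-D3(BJ)/def2-SVP in the gas phase that comes to 26.6 kcal/mol. With both changes in place, the calculation arrives at a barrier in free energy (low modes after Grimme, 1 M) above the separated molecules at ωB97M-V/def2-TZVP//B3LYP-D3(BJ)/def2-SVP in the gas phase that comes to 28.0 kcal/mol.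

Where does the count begin? The two partners can also start from the complex they form, the minimum at the reactant end of the path. Counted from it, the saddle point stands at a barrier in electronic energy above the complex of the two partners at ωB97M-V/def2-TZVP//B3LYP-D3(BJ)/def2-SVP in the gas phase that comes to 24.7 kcal/mol. The same minimum as zero yields a barrier in free energy (harmonic, 1 M) above the complex of the two partners at ωB97M-V/def2-TZVP//B3LYP-D3(BJ)/def2-SVP in the gas phase that comes to 23.2 kcal/mol. The two zeros can also be compared directly. Counted from the complex of the two partners the barrier in electronic energy at B3LYP-D3(BJ)/def2-SVP in the gas phase is 11.4 kcal/mol higher than counted from the separated molecules. The depth of the complex is no sharp number here: in a double-zeta basis close partners borrow each other's basis functions, and that lowers both the complex and the transition state by a few kcal/mol against the separated molecules.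

Where does the step lead? The two sides differ by a reaction energy in electronic energy between the separate, relaxed molecules of the two sides at ωB97M-V/def2-TZVP//B3LYP-D3(BJ)/def2-SVP in the gas phase that comes to -27.1 kcal/mol. The blind forecast of -52.0 kcal/mol for the reaction energy in electronic energy between the separate, relaxed molecules of the two sides at ωB97M-V/def2-TZVP//B3LYP-D3(BJ)/def2-SVP in the gas phase lies 24.9 kcal/mol under the calculated value. The path has a reaction energy in electronic energy between the minima at the two ends of the path at ωB97M-V/def2-TZVP//B3LYP-D3(BJ)/def2-SVP in the gas phase that comes to -32.4 kcal/mol. The same minima have a reaction energy in electronic energy between the minima at the two ends of the path at B3LYP-D3(BJ)/def2-SVP in the gas phase that comes to -29.8 kcal/mol.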